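`C[C:7]1=[N:5]N[C:6](N)=[N:8]C1`

Four atoms carry the whole change: C7, N5, C6 and N8, which at the saddle point make up a ring of four reacting atoms. In the reactant `C[C:7]1=[N:5]N[C:6](N)=[N:8]C1` these atoms belong to a six-membered ring. C7 bears a methyl group and is drawn with a double bond to N5. C6 bears an amino group and is drawn with a double bond to N8. An NH unit links N5 to C6, and a methylene group links N8 to C7. In the product `C[C:7]12C[N:8]1[C:6]1(N)N[N:5]12` two bonds have been added across this ring. C6-N5 forms, and C7-N8 forms. C7-N5 drops to a single bond, and C6-N8 drops to a single bond. The drawn product thus contains two three-membered rings, one made of C7, the methylene carbon and N8, the other of C6, the NH nitrogen and N5, both attached to the square of C7, N5, C6 and N8.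

The saddle point and the minima on both sides of it were optimised at B3LYP-D3(BJ)/def2-SVP, and every other level enters as a single point on those geometries. How high is the barrier of this step at the geometry's own level? What do the other three levels make of it? By how much does each of them move the number? As a convention for what comes next, barriers are counted from the minimum at the reactant end of the path; unless something else is named they are given in electronic energy, in the gas phase, at B3LYP-D3(BJ)/def2-SVP.

For the double ring closure, the barrier in electronic energy above the minimum at the reactant end of the path in the gas phase, always with the saddle point and the minima on both sides as optimised at B3LYP-D3(BJ)/def2-SVP, comes to 96.4 kcal/mol at B3LYP-D3(BJ)/def2-SVP, 95.9 kcal/mol at B3LYP/def2-SVP, 89.1 kcal/mol at M06-2X/def2-TZVP and 88.5 kcal/mol at ωB97M-V/def2-TZVP.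

The reaction energies are a separate matter. Between `CC1=NNC(N)=NC1` and `CC12CN1C1(N)NN21` the geometry's own level yields a reaction energy of 84.5 kcal/mol in electronic energy between the minima at the two ends of the path at B3LYP-D3(BJ)/def2-SVP in the gas phase. The same functional with the dispersion term left out has a reaction energy of 84.0 kcal/mol in electronic energy between the minima at the two ends of the path at B3LYP/def2-SVP//B3LYP-D3(BJ)/def2-SVP in the gas phase. Next in line stands a reaction energy of 74.9 kcal/mol in electronic energy between the minima at the two ends of the path at M06-2X/def2-TZVP//B3LYP-D3(BJ)/def2-SVP in the gas phase. The fourth level returns a reaction energy of 75.9 kcal/mol in electronic energy between the minima at the two ends of the path at ωB97M-V/def2-TZVP//B3LYP-D3(BJ)/def2-SVP in the gas phase.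

The shifts of the barrier come in the same order of levels. To begin, going from B3LYP-D3(BJ)/def2-SVP to B3LYP/def2-SVP//B3LYP-D3(BJ)/def2-SVP, in electronic energy in the gas phase, moves the barrier, counted from the minimum at the reactant end of the path, by 0.5 kcal/mol, which counts as about the same. Then, going from B3LYP-D3(BJ)/def2-SVP to M06-2X/def2-TZVP//B3LYP-D3(BJ)/def2-SVP, in electronic energy in the gas phase, lowers the barrier, counted from the minimum at the reactant end of the path, by 7.3 kcal/mol. Finally, going from B3LYP-D3(BJ)/def2-SVP to ωB97M-V/def2-TZVP//B3LYP-D3(BJ)/def2-SVP, in electronic energy in the gas phase, lowers the barrier, counted from the minimum at the reactant end of the path, by 7.9 kcal/mol.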